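`[CH:3]#[N+:9][O-:6].O=C1C=CC(=O)N1C[CH:7]=[CH2:5]`

Look at the ring of five atoms in which everything happens: C3, N9 and O6 come from `[CH:3]#[N+:9][O-:6]`, while C5 and C7 are the terminal alkene carbons of `O=C1C=CC(=O)N1C[CH:7]=[CH2:5]`. Read the drawn structures with me. C3-C5 forms and O6-C7 forms, and the ring is closed. C5-C7 drops to a single bond, and C3-N9 drops from a triple to a double bond. The product is `O=C1C=CC(=O)N1C[C@@H:7]1[O:6][N:9]=[CH:3][CH2:5]1`, with the imide ring untouched on its methylene tether. What do you want to know next? How high is the barrier, and what exactly does that word mean for this one saddle point? You need a convention before any number is quoted. Here it is: what follows is electronic energy at ωB97M-V/def2-TZVP on geometries from B3LYP-D3(BJ)/def2-SVP in the gas phase wherever nothing else is named, with each barrier counted from the separated molecules. For the climb itself the calculation finds a barrier in electronic energy above the separated molecules at ωB97M-V/def2-TZVP//B3LYP-D3(BJ)/def2-SVP in the gas phase that comes to 12.4 kcal/mol.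

Now walk with me through the kinds of energy. With the vibrations in their ground states counted, you get a barrier in electronic energy with zero-point energy above the separated molecules at ωB97M-V/def2-TZVP//B3LYP-D3(BJ)/def2-SVP in the gas phase that comes to 14.1 kcal/mol. And the thermal step? Next comes a barrier in enthalpy above the separated molecules at ωB97M-V/def2-TZVP//B3LYP-D3(BJ)/def2-SVP in the gas phase that comes to 13.0 kcal/mol. The free energy of activation is the gap in free energy between the saddle point and its starting point, and it is the quantity that enters the rate constant. For this saddle point the computed value is a barrier in free energy (harmonic, 1 atm) above the separated molecules at ωB97M-V/def2-TZVP//B3LYP-D3(BJ)/def2-SVP in the gas phase that comes to 25.4 kcal/mol. What happens if the soft vibrations are handled differently? You then read a barrier in free energy (low modes after Grimme, 1 atm) above the separated molecules at ωB97M-V/def2-TZVP//B3LYP-D3(BJ)/def2-SVP in the gas phase that comes to 25.8 kcal/mol. As for the size of this step on the geometry's own level, going from electronic energy to free energy (harmonic, 1 atm) at B3LYP-D3(BJ)/def2-SVP in the gas phase raises the barrier, counted from the separated molecules, by 13.0 kcal/mol.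

Keep the geometries and change the level. Side by side, with the saddle point and the minima on both sides kept as optimised at B3LYP-D3(BJ)/def2-SVP, the barrier in electronic energy above the separated molecules in the gas phase comes to 7.1 kcal/mol at B3LYP-D3(BJ)/def2-SVP, 5.3 kcal/mol at B3LYP-D3(BJ)/6-31G(d), 14.7 kcal/mol at M06-2X/def2-TZVP, 7.5 kcal/mol at PBE0-D3(BJ)/def2-SVP and 12.4 kcal/mol at ωB97M-V/def2-TZVP. Measured against the level of the geometry, going from B3LYP-D3(BJ)/def2-SVP to M06-2X/def2-TZVP//B3LYP-D3(BJ)/def2-SVP, in electronic energy in the gas phase, raises the barrier, counted from the separated molecules, by 7.5 kcal/mol. With the other basis, going from B3LYP-D3(BJ)/def2-SVP to B3LYP-D3(BJ)/6-31G(d)//B3LYP-D3(BJ)/def2-SVP, in electronic energy in the gas phase, lowers the barrier, counted from the separated molecules, by 1.8 kcal/mol. With the third functional, going from B3LYP-D3(BJ)/def2-SVP to PBE0-D3(BJ)/def2-SVP//B3LYP-D3(BJ)/def2-SVP, in electronic energy in the gas phase, moves the barrier, counted from the separated molecules, by 0.4 kcal/mol, which counts as about the same.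

One choice remains, the standard state. Which number do you quote then? With the other standard state the same saddle point has a barrier in free energy (harmonic, 1 M) above the separated molecules at ωB97M-V/def2-TZVP//B3LYP-D3(BJ)/def2-SVP in the gas phase that comes to 23.5 kcal/mol.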